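`O=Cc1ccc([C:9]#[N+:7][S-:2])cc1.Cl[C:5]#[CH:6]`

Notes to self, one step. On one reacting end, C9 carries a benzene ring with an aldehyde group at the opposite ring position; C9 is triple-bonded to N7, which bears a formal plus charge and is joined to S2, which bears a formal minus charge: `O=Cc1ccc([C:9]#[N+:7][S-:2])cc1`. The partner has chlorine on C5 and hydrogen on C6, with a triple bond between those two carbons: `Cl[C:5]#[CH:6]`. The product as drawn is `O=Cc1ccc(-[c:9]2[n:7][s:2][cH:6][c:5]2Cl)cc1`. As drawn, from left to right, this step is a 1,3-dipolar cycloaddition of a nitrile sulfide to an alkyne. Two bonds are new on the product side: C9-C5 and S2-C6. C9, still carrying the benzene ring, is now bonded to the chlorine-bearing carbon, and S2 is bonded to the hydrogen-bearing one. The new ring has five atoms: C9, N7, S2, C6 and C5, with N7 and S2 bonded to each other. The formal charges on N7 and S2 are gone on the product side, where both are neutral ring atoms. C9-N7 and C5-C6, each drawn triple on the reactant side, are ring bonds on the product side. Electronic energies in the gas phase are used throughout; one set of geometries, optimised at B3LYP-D3(BJ)/def2-SVP, serves both levels; reaction energies are differences between the separate, relaxed molecules of the two sides. This step's reaction energy reads -84.2 kcal/mol at B3LYP-D3(BJ)/def2-SVP and -91.8 kcal/mol at ωB97M-V/def2-TZVP, a shift of -7.6 kcal/mol. In this class, with 396 steps counted, the same change of level shifts the reaction energy by -6.5 kcal/mol in the median, by -8.3 kcal/mol to -4.7 kcal/mol in eight of ten; this step, one of those counted, lies inside that span. On a further step of the class, take 6.5 kcal/mol off its reaction energy at B3LYP-D3(BJ)/def2-SVP to estimate the one at ωB97M-V/def2-TZVP, give or take 1.8 kcal/mol (how far the span above reaches from its median); that margin is on the change of level alone. Applied to this step, the rule turns -84.2 kcal/mol into -90.7 kcal/mol (less 6.5 kcal/mol); at ωB97M-V/def2-TZVP the calculation gives -91.8 kcal/mol; the difference, 1.1 kcal/mol, is inside the margin.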